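A: The forecaster saw only the drawn structures, the list of bonds that change, and the method. It saw no energy and no geometry. The reactant is `C=[CH:5]/[C:3]([OH:4])=[CH:8]/N` and the product is `[H]/[O+:4]=[C-:3]/[CH:8](N)[CH:5]=C`.

B: Read the drawing for me. What is attached to what?

A: C3 bears the hydroxyl group through O4 and the vinyl group through C5. C3 is drawn with a double bond to C8, and C8 bears the amino group. In the product the vinyl group stands on C8 and C3 has only two neighbours, O4 and C8.

B: So the vinyl group moves from one carbon to its neighbour.

A: Yes. C8-C5 forms. C3-C5 breaks. C3, C5 and C8 make up the ring of three atoms at the saddle point, and O4 stands outside that ring.

B: How did the forecaster get from there to a barrier?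

A: The forecaster reasoned that the step would destroy a conjugated system and a double bond, and that it would leave a divalent carbon at C3. It expected the oxygen lone pair and the amino group to help, but it thought that the product would still lie far uphill. The forecaster argued that the forward step should pay this energy difference plus an intrinsic cost of the shift. It therefore expected a very high barrier.

B: And the geometry?

A: The forecaster pictured C5 bridging over C3 and C8 in a three-centre arrangement. It reasoned that a strongly uphill step should have a transition state resembling the product. It expected the new bond to be already the shorter of the two there.

B: Then to the calculation, geometry before energy. Where does C5 sit at the saddle point?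

A: Take the new bond. The optimised saddle point has C8-C5 at 1.69 Å at the transition state, and the product end has C8-C5 at 1.51 Å at the product end of the path. On that distance, the blind forecast of 1.85 Å for C8-C5 at the transition state came out 0.16 Å too long.

B: The old bond?

A: It starts with C3-C5 at 1.46 Å at the reactant end of the path and the saddle point shows C3-C5 at 1.83 Å at the transition state. The forecast of 2.05 Å for C3-C5 came out 0.22 Å too long.

B: Lengths alone say only so much about how far a bond has changed. What measure do you use?

A: A convention comes in here: by bond order is meant the Wiberg bond order in the IAO basis, by charge the IAO charge, at B3LYP-D3(BJ)/def2-SVP. On that measure C8-C5 has made 66% of its change in bond order at the transition state, and C3-C5 has made 56% of its change in bond order.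

B: An average, and a word on how evenly they move?

A: In the calculation on average the two forming and breaking bonds stand at 61% of their change in bond order, with a synchronicity of 0.92 at the transition state. Regarding the place of the saddle point on the path, the blind forecast that the transition state would be late holds: the saddle point is late.

B: Does anything interrupt the shift, an intermediate on the way?

A: As computed, the path has a single stage.

B: Now the energies. State your convention.

A: For everything that comes now, energies are given in electronic energy at ωB97M-V/def2-TZVP//B3LYP-D3(BJ)/def2-SVP in the gas phase, unless something else is named, and a barrier is counted from the minimum at the reactant end of the path. The two ends of the path are separated by a reaction energy of 48.1 kcal/mol in electronic energy between the minima at the two ends of the path at ωB97M-V/def2-TZVP//B3LYP-D3(BJ)/def2-SVP in the gas phase.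

B: How high is the saddle point, and does the answer depend on the functional?

A: Two other functionals can be asked. One gives a barrier of 66.5 kcal/mol in electronic energy above the minimum at the reactant end of the path at B3LYP-D3(BJ)/def2-SVP in the gas phase. Another gives a barrier of 64.0 kcal/mol in electronic energy above the minimum at the reactant end of the path at M06-2X/def2-TZVP//B3LYP-D3(BJ)/def2-SVP in the gas phase.

B: And the reference method?

A: There the shift meets a barrier of 63.1 kcal/mol in electronic energy above the minimum at the reactant end of the path at ωB97M-V/def2-TZVP//B3LYP-D3(BJ)/def2-SVP in the gas phase. Against this number, the blind forecast of 62.0 kcal/mol for the barrier in electronic energy above the minimum at the reactant end of the path at ωB97M-V/def2-TZVP//B3LYP-D3(BJ)/def2-SVP in the gas phase came out 1.1 kcal/mol too low, which counts as a hit.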